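Start with the common ground, since a sceptic wants that fixed before anything else. Two molecules are on the table in both paths, `O=[C:9]=[C:2](Cl)Cl` and `FC(F)[C:4]#[CH:8]`. In the one, C9 is the carbonyl carbon and C2 carries both chlorines. In the other, C4 carries the difluoromethyl group and C8 carries a hydrogen. Both products are drawn with a four-membered ring. In both paths C2-C9 drops to a single bond, and the triple bond between C4 and C8 ends as a double bond.

What, then, differs? The pairing of the carbons, and that has to be read off the drawings with care. The substituted carbon to carbonyl carbon path runs `O=[C:9]=[C:2](Cl)Cl.FC(F)[C:4]#[CH:8]>>O=[C:9]1[C:2](Cl)(Cl)[CH:8]=[C:4]1C(F)F`. Here C9-C4 forms and C2-C8 forms. The unsubstituted carbon to carbonyl carbon path runs `O=[C:9]=[C:2](Cl)Cl.FC(F)[C:4]#[CH:8]>>O=[C:9]1[C:2](Cl)(Cl)[C:4](C(F)F)=[CH:8]1`. Here C9-C8 forms and C2-C4 forms. The difluoromethyl group ends next to the carbonyl carbon in the one product and next to the dichlorinated carbon in the other.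

What do we need to ask next? How far has each new bond come at the transition state? How high is each barrier? Do the two products differ in energy? To speak of how far a bond has come, a yardstick is needed. The bond orders are of Wiberg's kind, in the IAO basis, at B3LYP-D3(BJ)/def2-SVP.

Take the substituted carbon to carbonyl carbon path up to its saddle point. The optimised structure has C2-C8 at 2.90 Å and C9-C4 at 1.81 Å at the transition state of the substituted carbon to carbonyl carbon path. Are the two new bonds forming at an equal pace? C9-C4 at the transition state of the substituted carbon to carbonyl carbon path, 1.81 Å, is shorter than C2-C8, 2.90 Å. Is that gap in distance also a gap in progress? C9-C4 is further along than C2-C8 at the transition state of the substituted carbon to carbonyl carbon path.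

Does the unsubstituted carbon to carbonyl carbon path look any different at the same point? Its transition state has C2-C4 at 2.87 Å and C9-C8 at 1.79 Å at the transition state of the unsubstituted carbon to carbonyl carbon path. The same two questions apply. On the distances, C9-C8 at the transition state of the unsubstituted carbon to carbonyl carbon path, 1.79 Å, is shorter than C2-C4, 2.87 Å. On progress, C9-C8 is further along than C2-C4 at the transition state of the unsubstituted carbon to carbonyl carbon path.

Heights come next, and they need a convention: what follows is electronic energy at ωB97M-V/def2-TZVP on geometries from B3LYP-D3(BJ)/def2-SVP in the gas phase, with each barrier counted from the separated molecules, wherever nothing else is named. What does each transition state come to, then? Going from the unsubstituted carbon to carbonyl carbon path to the substituted carbon to carbonyl carbon path lowers the barrier in electronic energy above the separated molecules at ωB97M-V/def2-TZVP//B3LYP-D3(BJ)/def2-SVP in the gas phase by 1.1 kcal/mol, from 22.5 kcal/mol to 21.4 kcal/mol. Set side by side, the substituted carbon to carbonyl carbon path is favoured over the unsubstituted carbon to carbonyl carbon path, of the paths computed.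

One quantity at a time, what else sets the two paths apart? Do the products differ in energy? The reaction energy in electronic energy between the separate, relaxed molecules of the two sides at ωB97M-V/def2-TZVP//B3LYP-D3(BJ)/def2-SVP in the gas phase on the unsubstituted carbon to carbonyl carbon path, -55.6 kcal/mol, and that on the substituted carbon to carbonyl carbon path, -55.5 kcal/mol, are about the same. Where do the transition states stand along the paths? The transition state is early in both paths. And how do the forming bonds compare in progress? The two paths are about the same in the mean share of their change in bond order that the two forming bonds have made and the synchronicity, all at the transition state. One check remains: what do the same two barriers come to at the level used for the geometries? The barrier in electronic energy above the separated molecules at B3LYP-D3(BJ)/def2-SVP in the gas phase on the unsubstituted carbon to carbonyl carbon path, 14.6 kcal/mol, and that on the substituted carbon to carbonyl carbon path, 14.4 kcal/mol, are about the same.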